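`CCC[C@@:4]1(C)[CH2:9][C:5](=O)[O:6]1>>CCC[C:4](C)=[CH2:9].O=[C:5]=[O:6]`

`CC(C)(C)OC(=O)[C@@:4]1(C)[CH2:9][C:5](=O)[O:6]1>>CC(C)(C)OC(=O)[C:4](C)=[CH2:9].O=[C:5]=[O:6]`

The pair shown is made of two reactions of a single class: each time, from left to right as drawn, a loss of carbon dioxide from a beta-lactone ([2+2] cycloreversion to an alkene).

The propyl member and the tert-butoxycarbonyl member share the same reacting core. On the left-hand side of each stands a single molecule with a four-membered ring of C4, C9, C5 and O6: C4 carries a methyl group, C9 is a methylene carbon, and C5 is a carbonyl carbon with its own outer oxygen. On the right-hand side of each stand two molecules, an alkene and carbon dioxide. The alkene holds C4 and C9; the carbon dioxide holds C5, O6 and the outer oxygen. The ring is gone on the right-hand side. The bonds C9-C5 and C4-O6 break. C9-C4 rises to a double bond, and O6-C5 rises to a double bond. The one group that changes from member to member is a propyl group in the propyl member and a tert-butoxycarbonyl group in the tert-butoxycarbonyl member, attached through its carbonyl carbon. Each sits directly on C4, an atom whose bonds change: on the left-hand side on a ring carbon bonded to O6, and on the right-hand side on an alkene carbon.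

The same structures, optimised at B3LYP-D3(BJ)/def2-SVP, are used for both kinds of energy, and the harmonic frequencies come from that level; the reaction energies compared come from the single level B3LYP-D3(BJ)/def2-SVP, for the gas phase; right-hand side less left-hand side, taken between the separate, relaxed molecules of the two sides: that is either member's reaction energy; which member has the lower, that is the more negative, reaction energy is said only for differences above 1.0 kcal/mol; the conditions behind a free energy are an ideal gas at 1 atm for each molecule, and 298.15 K; one molecule ends as two in both reactions: translation and rotation are gained at the cost of vibration, a gain of entropy that the free energy counts and the electronic energy does not.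

In electronic energy the reaction energy of the propyl member is -6.1 kcal/mol and that of the tert-butoxycarbonyl member -10.7 kcal/mol; the difference comes to 4.6 kcal/mol, and the lower value belongs to the tert-butoxycarbonyl member.

The propyl member's reaction energy in free energy amounts to -20.1 kcal/mol, the tert-butoxycarbonyl member's to -24.0 kcal/mol: a difference of 3.9 kcal/mol, and the tert-butoxycarbonyl member lies lower.

The tert-butoxycarbonyl member's reaction energy less the propyl member's equals the energy of an exchange on paper, in which the tert-butoxycarbonyl member's reaction runs forwards and the propyl member's backwards.

The shifts from electronic energy to free energy are -14.0 kcal/mol (the propyl member) and -13.3 kcal/mol (the tert-butoxycarbonyl member); that takes the difference from -4.6 kcal/mol to -3.9 kcal/mol: a change of 0.7 kcal/mol.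

Within the class (196 counted pairs from 106 reactions), the median shift of a reaction energy is 13.7 kcal/mol in size, the median change of a difference 0.4 kcal/mol; eight in ten differences change by 0.7 kcal/mol or less; for the 140 pairs that can be ranked in electronic energy, the ranking in free energy is the same in 133, reversed in none and too close to call in 7; the pairs counted for the class include this pair.

If a pair is a new one of this class, take the difference as it stands in electronic energy and use that value in free energy: eight pairs out of ten stay within 0.7 kcal/mol; the lower member stays the lower in 133 of 140 pairs that can be ranked; single reaction energies are shifted at least twice as much, 13.7 kcal/mol against 0.4 kcal/mol in the median; agreement between the two settings is counted; the accuracy of the harmonic treatment is a separate matter.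

This pair's own difference changes by 0.7 kcal/mol between the two settings, within the rule's 0.7 kcal/mol; the tert-butoxycarbonyl member stays the lower member, in electronic energy and in free energy.

How often such an estimate holds was counted on some computed cases of the class; for further cases it may hold less often.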